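Groups first. In `c1ccc([C:9]#[N+:3][N-:7][C:6](c2ccco2)=[O:5])cc1>>c1ccc(-[c:9]2[o:5][c:6](-c3ccco3)[n:7][n:3]2)cc1` a phenyl ring sits on C9, and a furan ring, joined through the carbon next to its own oxygen, sits on C6. As drawn, from left to right, this step is a ring closure of an N-acyl nitrile imine to a 1,3,4-oxadiazole.

Leaving those two rings aside, the reactant is an open chain of five atoms: C9, N3, N7, C6, O5. C9 is triple-bonded to N3, and the phenyl ring is its one other substituent. N3 carries the formal positive charge and its neighbour N7 the formal negative charge. N7 has two neighbours, N3 and C6. C6 is a carbonyl carbon: it holds O5 by a double bond, N7 by a single bond, and the furan ring. O5 is terminal, bonded to C6 alone.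

The two ends of the chain are C9 and O5, and these are the atoms that meet: C9-O5 forms. That is the one new bond, and no bond breaks. The other changes are changes of order. C6-O5 drops to a single bond, N7-C6 rises to a double bond, and C9-N3 goes from triple to double. The nitrogen-nitrogen bond is drawn single on both sides. No hydrogen moves, the phenyl and furan rings are drawn the same on both sides, and reactant and product are isomers.

The product has a new five-membered ring, neutral as drawn, with both formal charges gone. O5 now bridges C9 and C6. C9 bears the phenyl ring, O5 and N3, and C6 bears the furan ring, O5 and N7.

Counted from the reactant at its lowest located minimum; in this class one molecule passes through the saddle point; all at B3LYP-D3(BJ)/def2-SVP in the gas phase, the geometries and harmonic frequencies too. The energy that vibrations keep at absolute zero, the zero-point energy, differs between starting point and saddle point: that difference is added. This reaction's barrier: 7.0 kcal/mol in electronic energy, 6.6 kcal/mol with zero-point energy; the correction is -0.4 kcal/mol. In the 97 reactions counted for this class the median correction is -0.4 kcal/mol, four in five from -0.5 kcal/mol to -0.3 kcal/mol. What to try on a further reaction of the class: take off 0.4 kcal/mol, allow a margin of 0.1 kcal/mol; at least four cases in five stayed inside that. 7.0 kcal/mol less 0.4 kcal/mol leaves 6.6 kcal/mol; computed: 6.6 kcal/mol; the gap, 0.0 kcal/mol, lies inside the margin.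

How often such an estimate holds was counted on some computed cases of the class; for further cases it may hold less often.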